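The bonds to make and break sit in `COC/[C:4](=[N:9]\C)[O:1][c:5]1ccccc1>>COC[C:4]([N:9](C)[c:5]1ccccc1)=[O:1]`. C5-N9 forms. C5-O1 breaks. The step drawn here, read from left to right, is a Chapman rearrangement.

Start with what the drawing shows. On the left, C4 carries O1, N9 and a methoxymethyl group. O1 links C4 to the phenyl ring through C5, and N9 is double-bonded to C4 and carries a methyl group. On the right, N9 is bonded to C4, to the methyl group and to C5, and O1 is left with C4 alone. That right-hand side is a tertiary amide.

C4 stays bonded to O1 and to N9 on both sides of the arrow, and it keeps the methoxymethyl group. The methyl group stays on N9. The whole change is a shift of the phenyl ring from oxygen to nitrogen, with C5 as the atom that changes partner. The other ring atoms take part in none of the drawn bond changes. The drawing also changes at C4: O1-C4 rises to a double bond and C4-N9 drops to a single bond. Reactant and product are isomers, one molecule going in and one coming out.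

What is open is the height of the climb and the place of its top. Numbers need a footing: what follows is electronic energy at B3LYP-D3(BJ)/def2-SVP in the gas phase wherever nothing else is named, with each barrier counted from the minimum at the reactant end of the path. Bond orders are Wiberg bond orders in the IAO basis.

Look at the two bonds at C5. 3% into the stretch of the path in which the bonds change, the electronic energy at B3LYP-D3(BJ)/def2-SVP in the gas phase stands at 19.4 kcal/mol above the minimum at the reactant end of the path; C5-N9 is 2.23 Å long (bond order 0.06), C5-O1 is 1.43 Å long (0.92).

How high is the top of the climb? The calculation gives a 40.6 kcal/mol barrier in electronic energy above the minimum at the reactant end of the path at B3LYP-D3(BJ)/def2-SVP in the gas phase. Beside it stands a 41.3 kcal/mol barrier in electronic energy above the minimum at the reactant end of the path at ωB97M-V/def2-TZVP//B3LYP-D3(BJ)/def2-SVP in the gas phase.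

Where does the transition state lie? The transition state comes at 43% of the stretch of the path in which the bonds change.

And how far have the bond changes come there? Judged by how far the bond changes have come at the transition state, 45% on average (under 40% early, over 60% late), the transition state is central; the per cent of the stretch says where it lies on the way, which is another measure. Along the path the bonds change in one stage.

Back at C5, take C5-N9 and C5-O1 once more. 50% into the stretch of the path in which the bonds change, the electronic energy at B3LYP-D3(BJ)/def2-SVP in the gas phase stands at 39.2 kcal/mol above the minimum at the reactant end of the path; C5-N9 is 1.78 Å long (bond order 0.61), C5-O1 is 1.79 Å long (0.45). The point at 50% of that stretch is not the path's end: its energy stands 59.1 kcal/mol above the minimum at the product end of the path. The step has a reaction energy of -19.9 kcal/mol in electronic energy between the minima at the two ends of the path at B3LYP-D3(BJ)/def2-SVP in the gas phase.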